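`C[C:8](=O)[C:2](N)(N)C[C:9](N)=[O:5]`

Which of the bonds C2-C9, C8-O5, C2-C8 and C9-O5 have to be made, and which broken, in `C[C:8](=O)[C:2](N)(N)C[C:9](N)=[O:5]>>C[C:8](=O)[O:5][C@:9]1(N)C[C:2]1(N)N`?

This step is classed by the bonds that change in it: a carbon-carbon bond forms, a carbon-oxygen bond forms, a carbon-carbon bond breaks and a carbon-oxygen double bond becomes a single bond; the other members are steps that start from one molecule, taken from two public data sets and computed anew, that share this pattern.

For the class it counts which bonds change and which of them share an atom, nothing else in the molecule; no member has more than 10 non-hydrogen atoms.

What does the reactant hold at these atoms? It is an open chain. C8 is a ketone carbon: it bears a methyl group and a carbonyl oxygen, and it is bonded to C2. C2 bears two amino groups and a methylene group, and that methylene group links it to C9. C9 is the carbon of a primary amide: it bears an amino group and a double bond to O5.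

Which change falls on which pair of atoms? C2-C8 breaks, and the acetyl carbon C8 is cut from the chain. C8-O5 forms, joining that carbon to the amide oxygen. C2-C9 forms between the two carbons that the methylene group links. C9-O5 drops to a single bond.

What is new in the product? A ring of three carbons is new: C2, C9 and the methylene carbon. C9 now bears O5 as well as its amino group, and it is drawn as a stereocentre. O5 links C9 to C8, and C8 is now the carbonyl carbon of an acetate ester.

What shape do the reacting atoms take at the saddle point? C2, C8, O5 and C9 form a ring of four atoms, with C2-C8, C8-O5, C9-O5 and C2-C9 as its sides.

One level throughout, B3LYP-D3(BJ)/def2-SVP, gas phase, geometries and harmonic frequencies included; in this class one molecule passes through the saddle point; each barrier is taken from the minimum at the reactant end of the path.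

A barrier with zero-point energy is the electronic barrier plus the change in the energy that vibrations retain at absolute zero.

A correction of -1.8 kcal/mol leads from this step's barrier of 70.8 kcal/mol in electronic energy to 69.0 kcal/mol with zero-point energy.

-2.3 kcal/mol is the median correction over 118 of the class's steps, and -3.8 kcal/mol to -1.5 kcal/mol holds four in five of them; the step told here lies inside that range.

With 2.3 kcal/mol taken off, the electronic barrier met the barrier with zero-point energy within 1.5 kcal/mol in at least four of five counted steps; the same serves for a further step of the class.

For this step the median correction gives 68.5 kcal/mol, the computed barrier 69.0 kcal/mol: a gap of 0.5 kcal/mol, inside the margin.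

How often such an estimate holds was counted on some computed cases of the class; for further cases it may hold less often.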